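`c1ccc([CH:6]=[N+:2]=[N-:4])cc1.C/[CH:9]=[CH:3]/C=O>>C[C@H:9]1[C@@H:6](c2ccccc2)[N:2]=[N:4][C@@H:3]1C=O`

As drawn, a phenyl-substituted diazo compound meets an enal with a methyl group at the end of its alkene, and a five-membered ring with a nitrogen-nitrogen double bond comes out, bearing a methyl, a phenyl and an aldehyde group. Two bonds form: C6-C9 and N4-C3. Is it the diazo carbon next to the phenyl ring whose charge turns positive by the largest amount on the way to the transition state?

To name the two molecules, partner A is `[N-:4]=[N+:2]=[CH:6]c1ccccc1`, which bears N2, N4 and C6, and partner B is `C/[CH:9]=[CH:3]/C=O`, which bears C3 and C9. For the diazo compound and the enal, where the path begins, the two partners lie side by side in one complex.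

The IAO charges on the labelled atoms, at B3LYP-D3(BJ)/def2-SVP, in e, each at the reactant end of the path, at the transition state and at the product end: C6 -0.22, -0.11, -0.04; N2 0.23, 0.13, -0.10; N4 -0.13, -0.06, -0.12; C9 -0.04, -0.08, -0.12; C3 -0.22, -0.24, -0.09.

C6 is the carbon of the diazo group that bears the phenyl ring and one hydrogen, with N2 as its neighbour, and on the way to the transition state C6 has become more positive by 0.11 e: the largest such shift among the labelled atoms.

The Wiberg bond orders (IAO basis, at B3LYP-D3(BJ)/def2-SVP) of the bonds that change, again at the reactant end of the path, the transition state and the product end: C6-C9 0.01, 0.42, 0.95; N4-C3 0.00, 0.24, 0.95; C6-N2 1.41, 1.19, 0.97; C9-C3 1.81, 1.42, 0.98; N4-N2 2.35, 2.32, 1.97.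

C9 is the alkene carbon that bears the methyl group, C3 the alkene carbon next to the aldehyde group, and N4 the terminal nitrogen of the diazo group; of the bonds that form or break, C6-C9, which forms, has come furthest at the transition state, 44% of its change in bond order, and N4-C3, which forms, least, 25%. A synchronicity of 1 would mean that the bonds that form or break (C6-C9 and N4-C3) have all gone through the same share of their change in bond order at the transition state; it is 0.73, and the bonds that only change their order are not counted in it.

The reacting atoms C6, N2, N4, C3 and C9 make up a ring of five atoms at the transition state, and each molecule has to change its shape to get there: to reach its shape at the transition state partner A needs 19.2 kcal/mol of electronic energy and partner B 11.6 kcal/mol at B3LYP-D3(BJ)/def2-SVP in the gas phase: the larger part of the distortion is partner A's. Against that cost the calculation sets an electronic interaction energy of -23.0 kcal/mol between the two distorted partners at the transition state at B3LYP-D3(BJ)/def2-SVP in the gas phase.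

Added up over the changing bonds that end at one atom, the Wiberg orders at the reactant end of the path, at the transition state and at the product end come to: C6 (C6-C9 and C6-N2): 1.42, 1.61, 1.92, at the transition state neither lowest nor highest by as much as 0.10.

For the closing of the C6-C9 and N4-C3 bonds the calculation gives a barrier in electronic energy above the separated molecules at ωB97M-V/def2-TZVP//B3LYP-D3(BJ)/def2-SVP in the gas phase that comes to 11.7 kcal/mol.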